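`[BH3-:7][NH3+:3].C[C:5](C)=[N:9]c1c(F)c(F)c(F)c(F)c1F`

How high is the barrier for passing two hydrogens from this boron-nitrogen compound to this fluorinated imine?

Start with what sits on the atoms that react. On one side stands a boron joined directly to a nitrogen, B7 and N3. B7 carries three hydrogens, among them H7, and N3 carries three hydrogens, among them H3. As drawn, the boron bears a formal negative charge and the nitrogen a formal positive one. On the other side stands an imine. Its carbon C5 carries two methyl groups, and its nitrogen N9 carries a pentafluorophenyl group. That ring has six carbon atoms, and five of them carry fluorine. C5 and N9 are joined by a double bond, and N9 bears no hydrogen as drawn. The whole reaction is `[BH3-:7][NH3+:3].C[C:5](C)=[N:9]c1c(F)c(F)c(F)c(F)c1F>>[BH2:7][NH2:3].C[CH:5](C)[NH:9]c1c(F)c(F)c(F)c(F)c1F`.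

Now read across the arrow and track each hydrogen. H3 starts on N3 and ends on N9. H7 starts on B7 and ends on C5. So the two hydrogens leave neighbouring atoms, a boron and a nitrogen, and arrive on the two atoms of the imine double bond: the hydrogen from nitrogen goes to nitrogen, and the hydrogen from boron goes to carbon. All of these changes belong to one step, with one saddle point. On the right of the arrow, B7 and N3 are still joined. Each keeps its two other hydrogens, and neither shows a formal charge. The imine has become an amine: C5 has a hydrogen beside its two methyl groups, N9 has a hydrogen beside its ring, and C5-N9 drops to a single bond.

That is as far as the drawing goes, and the height of the step needs the calculation. Energies are electronic, at B3LYP-D3(BJ)/def2-SVP; the barrier is counted from the complex of the two partners; each number in a solvent rests on single points at the gas-phase geometries and is set against the gas phase; 0.5 kcal/mol or less counts as about the same. The calculation gives this step a barrier of 16.2 kcal/mol in the gas phase. For acetonitrile, the conductor-like model raises the barrier by 5.8 kcal/mol; SMD raises it by 7.2 kcal/mol. For toluene, the conductor-like model raises the barrier by 3.2 kcal/mol; SMD raises it by 3.7 kcal/mol. Of the two solvents in the conductor-like model, acetonitrile gives the higher barrier, by 2.6 kcal/mol. By charge is meant the IAO charge. The named atoms are B7 and N3 of the boron-nitrogen compound, H3 on N3, H7 on B7, and C5 and N9 of the imine; at them H3-N3 and B7-H7 break, H3-N9 and H7-C5 form, and C5-N9 drops to a single bond. The named atoms bear about as much charge, whatever its sign, at the transition state as at the reactant end of the path. In every 100 steps computed alike whose named atoms bear about as much charge, signs aside, at the transition state, acetonitrile in the conductor-like model lowers the barrier in 46, raises it in 18 and leaves it about the same in 36: this step belongs to the 18 with the higher barrier; in SMD acetonitrile raises this step's barrier.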